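`FC(F)(F)[C:9]([CH:5]=[CH2:8])=[CH2:7].C/[N:2]=[CH:3]/C1CC1`

The ring of atoms in which the bonds change has six members at the saddle point, namely C7, C9, C5, C8, C3 and N2, and the step as drawn is `FC(F)(F)[C:9]([CH:5]=[CH2:8])=[CH2:7].C/[N:2]=[CH:3]/C1CC1>>C[N:2]1[CH2:7][C:9](C(F)(F)F)=[CH:5][CH2:8][C@@H:3]1C1CC1`. As drawn, from left to right, this step is a hetero-Diels-Alder reaction of a diene with a heterodienophile.

The diene is `[CH2:8]=[CH:5][C:9](=[CH2:7])C(F)(F)F`, and the heterodienophile is `C/[N:2]=[CH:3]/C1CC1`. In the diene, C9 bears the trifluoromethyl group and is bonded to C5, and the two double bonds are C9-C7 and C8-C5. In the partner, N2 bears a methyl group, C3 bears the cyclopropyl group, and the two atoms share the double bond C3-N2. Two bonds form: C8-C3 joins carbon to carbon, and C7-N2 joins the other end of the diene to nitrogen. C9-C7, C8-C5 and C3-N2 each drop to a single bond, and C5-C9 rises to a double bond. The product is `C[N:2]1[CH2:7][C:9](C(F)(F)F)=[CH:5][CH2:8][C@@H:3]1C1CC1`. Its ring has six atoms, one of them nitrogen, and its one double bond lies between C5 and C9. The transition state of this path is exo, with the cyclopropyl group as the reference group.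

The saddle point and the minima on both sides were optimised at B3LYP-D3(BJ)/def2-SVP in the gas phase. Every other level named here is a single point on those structures. How high is the barrier of this step at each level? How far does each number lie from the value at the level of the geometries, and in which direction? Unless something else is named, barriers are counted from the separated molecules and given in electronic energy, in the gas phase, at B3LYP-D3(BJ)/def2-SVP. The step on these structures has a barrier of 11.7 kcal/mol above the separated molecules, in electronic energy at B3LYP-D3(BJ)/def2-SVP in the gas phase.

The single points come next. An exchange of the basis set alone leads to a barrier of 16.2 kcal/mol above the separated molecules, in electronic energy at B3LYP-D3(BJ)/def2-TZVP//B3LYP-D3(BJ)/def2-SVP in the gas phase. A different functional on that same basis set gives a barrier of 16.5 kcal/mol above the separated molecules, in electronic energy at M06-2X/def2-TZVP//B3LYP-D3(BJ)/def2-SVP in the gas phase. A third functional, with a basis set of its own, gives a barrier of 15.6 kcal/mol above the separated molecules, in electronic energy at ωB97X-D/6-311+G(d,p)//B3LYP-D3(BJ)/def2-SVP in the gas phase.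

Now the reaction energies. What energy does each level assign between the starting molecules and the product? The level of the geometries gives a reaction energy of -35.7 kcal/mol between the separate, relaxed molecules of the two sides, in electronic energy at B3LYP-D3(BJ)/def2-SVP in the gas phase. The exchange of the basis set leads to a reaction energy of -27.6 kcal/mol between the separate, relaxed molecules of the two sides, in electronic energy at B3LYP-D3(BJ)/def2-TZVP//B3LYP-D3(BJ)/def2-SVP in the gas phase. The second functional gives a reaction energy of -34.7 kcal/mol between the separate, relaxed molecules of the two sides, in electronic energy at M06-2X/def2-TZVP//B3LYP-D3(BJ)/def2-SVP in the gas phase. The third gives a reaction energy of -37.8 kcal/mol between the separate, relaxed molecules of the two sides, in electronic energy at ωB97X-D/6-311+G(d,p)//B3LYP-D3(BJ)/def2-SVP in the gas phase.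

That leaves the barriers set against the level of the geometries, in the same sequence. For the exchange of the basis set, from B3LYP-D3(BJ)/def2-SVP to B3LYP-D3(BJ)/def2-TZVP//B3LYP-D3(BJ)/def2-SVP the barrier, counted from the separated molecules, rises by 4.5 kcal/mol; both barriers are in electronic energy in the gas phase. For the second functional, from B3LYP-D3(BJ)/def2-SVP to M06-2X/def2-TZVP//B3LYP-D3(BJ)/def2-SVP the barrier, counted from the separated molecules, rises by 4.8 kcal/mol; both barriers are in electronic energy in the gas phase. For the third, from B3LYP-D3(BJ)/def2-SVP to ωB97X-D/6-311+G(d,p)//B3LYP-D3(BJ)/def2-SVP the barrier, counted from the separated molecules, rises by 3.9 kcal/mol; both barriers are in electronic energy in the gas phase.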